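Which of the two ways of joining this silyl diene to cyanoacetylene, ortho or meta, has the lower barrier, and how do the two transition states differ?

In the diene `C[Si](C)(C)/[CH:6]=[CH:7]/[CH:8]=[CH2:4]`, C6 carries the trimethylsilyl group and C4 is the unsubstituted methylene end, with C7 and C8 between them. In the alkyne `N#C[C:5]#[CH:3]`, C5 carries the cyano group and C3 carries a hydrogen. Each end of the diene must bond to one alkyne carbon, and two bonds form on either path. The paths differ in the pairing.

The ortho path joins C4 to C3 and C6 to C5: `C[Si](C)(C)/[CH:6]=[CH:7]/[CH:8]=[CH2:4].N#C[C:5]#[CH:3]>>C[Si](C)(C)[C@@H:6]1[CH:7]=[CH:8][CH2:4][CH:3]=[C:5]1C#N`. Its product, `C[Si](C)(C)[C@@H:6]1[CH:7]=[CH:8][CH2:4][CH:3]=[C:5]1C#N`, has the carbon bearing the silyl group bonded directly to the carbon bearing the cyano group. The meta path joins C4 to C5 and C6 to C3: `C[Si](C)(C)/[CH:6]=[CH:7]/[CH:8]=[CH2:4].N#C[C:5]#[CH:3]>>C[Si](C)(C)[C@H:6]1[CH:7]=[CH:8][CH2:4][C:5](C#N)=[CH:3]1`. Its product, `C[Si](C)(C)[C@H:6]1[CH:7]=[CH:8][CH2:4][C:5](C#N)=[CH:3]1`, has C3 between those two ring carbons. Both products hold a six-membered carbon ring. In each of them C8-C7 rises to a double bond, C4-C8 and C7-C6 drop to single bonds, and C3-C5 drops to a double bond.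

The forecaster reasoned that the silyl group would act as a mild donor and put the larger coefficient of the highest occupied orbital on C4. It reasoned that the cyano group would draw the lowest unoccupied orbital of the alkyne toward C3. The forecaster expected that pairing C4 with C3 and C6 with C5 would give the best orbital match. It judged that neighbouring silyl and cyano groups would be a weak penalty. The forecaster expected that the ortho path would have the lower barrier.

Here the level is ωB97M-V/def2-TZVP//B3LYP-D3(BJ)/def2-SVP in the gas phase, energies are told in electronic energy and a barrier is measured from the separated molecules, save where something else is named. The blind forecast that the ortho path would have the lower barrier does not hold: the barrier in electronic energy above the separated molecules at ωB97M-V/def2-TZVP//B3LYP-D3(BJ)/def2-SVP in the gas phase on the ortho path, 19.4 kcal/mol, and that on the meta path, 19.7 kcal/mol, are about the same.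

The geometry of the two saddle points comes next. At each transition state the reacting atoms form a ring of six atoms. In the ortho structure, C4-C3 at the ortho transition state, 2.07 Å, is shorter than C6-C5, 2.67 Å. In the meta structure, C4-C5 at the meta transition state, 2.44 Å, is longer than C6-C3, 2.18 Å.

Now the two barriers side by side. The barrier in electronic energy above the separated molecules at ωB97M-V/def2-TZVP//B3LYP-D3(BJ)/def2-SVP in the gas phase of the meta path and that of the ortho path lie 0.3 kcal/mol apart, which counts as about the same. The ortho path and the meta path lie too close to name a winner.

What sets the two saddle points apart? The bond orders are of Wiberg's kind, in the IAO basis, at B3LYP-D3(BJ)/def2-SVP. The mean share of their change in bond order that the two forming bonds have made at the ortho transition state, 28%, and that at the meta transition state, 27%, are about the same. Within the ortho structure, at the ortho transition state, C4-C3 is further along than C6-C5. How evenly do the two new bonds share the change on each path? The synchronicity at the meta transition state, 0.80, is larger than that at the ortho transition state, 0.61. As to the position of the saddle points along the paths, the transition state is early in both paths.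

The two products come next. The reaction energy in electronic energy between the separate, relaxed molecules of the two sides at ωB97M-V/def2-TZVP//B3LYP-D3(BJ)/def2-SVP in the gas phase on the ortho path, -69.0 kcal/mol, and that on the meta path, -69.4 kcal/mol, are about the same.

One last pair of barriers comes from the method that supplied the geometries: the barrier in electronic energy above the separated molecules at B3LYP-D3(BJ)/def2-SVP in the gas phase on the meta path, 13.6 kcal/mol, is higher than that on the ortho path, 11.2 kcal/mol.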